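Student: When someone quotes the barrier of this rearrangement, which number do they mean?

Tutor: Look at the bonds before any number. In `C[C:4](=[CH2:2])[O:9][CH2:6]/[CH:3]=[CH:1]/C1CC1` the bond C2-C1 forms and the bond O9-C6 breaks. Around them, C4-O9 rises to a double bond, C6-C3 rises to a double bond, C2-C4 drops to a single bond and C3-C1 drops to a single bond. The result is `C[C:4]([CH2:2][C@@H:1](C1CC1)[CH:3]=[CH2:6])=[O:9]`, a ketone with a vinyl group. At the transition state the reacting atoms form a ring of six atoms, and its shape is a boat. The cyclopropyl ring on C1 is the same on both sides of the arrow.

How high is the saddle point, and from where do we count? A convention has to come before any answer: energies are given in electronic energy at ωB97M-V/def2-TZVP//B3LYP-D3(BJ)/def2-SVP in the gas phase, unless something else is named, and a barrier is counted from the reactant at its lowest located minimum. For this saddle point the calculation finds a 35.5 kcal/mol barrier in electronic energy above the reactant at its lowest located minimum at ωB97M-V/def2-TZVP//B3LYP-D3(BJ)/def2-SVP in the gas phase.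

What happens as we change the kind of energy? With the vibrations of the molecule counted in, going from electronic energy to electronic energy with zero-point energy at B3LYP-D3(BJ)/def2-SVP in the gas phase lowers the barrier, counted from the reactant at its lowest located minimum, by 1.6 kcal/mol. The next kind is the enthalpy, and going from electronic energy to enthalpy at B3LYP-D3(BJ)/def2-SVP in the gas phase lowers the barrier, counted from the reactant at its lowest located minimum, by 1.9 kcal/mol. Then comes the free energy, and going from electronic energy to free energy (harmonic, 1 atm) at B3LYP-D3(BJ)/def2-SVP in the gas phase moves the barrier, counted from the reactant at its lowest located minimum, by 0.6 kcal/mol, which counts as about the same. With the soft vibrations handled in another way, the same saddle point shows a 34.5 kcal/mol barrier in free energy (low modes after Grimme, 1 atm) above the reactant at its lowest located minimum at ωB97M-V/def2-TZVP//B3LYP-D3(BJ)/def2-SVP in the gas phase.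

Does the starting point matter when only one molecule reacts? The path that leads back from the saddle point ends in a minimum of its own. For that starting point the climb comes out as a 34.8 kcal/mol barrier in electronic energy above the minimum at the reactant end of the path at ωB97M-V/def2-TZVP//B3LYP-D3(BJ)/def2-SVP in the gas phase.

One choice remains, the standard state. For a dissolved species, the standard state is the agreed reference concentration at which every free energy is quoted, in place of the reference pressure used for a gas. In that convention the computed value is a 34.9 kcal/mol barrier in free energy (harmonic, 1 M) above the reactant at its lowest located minimum at ωB97M-V/def2-TZVP//B3LYP-D3(BJ)/def2-SVP in the gas phase.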